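Which bonds have to be made and broken in `CCc1ccc(/[N:8]=[CH:3]/[C:6](C)=[N+:7]=[N-:1])cc1>>CCc1ccc(-[n:8]2[cH:3][c:6](C)[n:7][n:1]2)cc1`, and what sits at the atoms that react?

The step drawn here, read from left to right, is a ring closure of an alpha-diazoimine to a 1,2,3-triazole.

One bond has to be made: N8-N1 forms, between the imine nitrogen N8 and the terminal nitrogen N1 of the diazo group. No atom leaves its partner in this drawing, and the rest of the change lies in the bond orders. N8-C3, the double bond of the imine, drops to a single bond. C3-C6, a single bond in the reactant, rises to a double bond, and C6-N7 drops from a double to a single bond. The reactant reads as an open chain running from N8 through C3 and C6 to N7 and N1. N7, the central nitrogen of the diazo group, carries the formal positive charge, and N1 carries the formal negative one. The new bond joins the two ends of that chain into a five-membered ring of three nitrogens and two carbons, and the drawing of the product carries no formal charge. At N8 sits a para-ethylphenyl group, C3 bears one hydrogen, and C6 bears a methyl group.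

As its zero a barrier has the minimum at the reactant end of the path; the barriers told here are electronic energies, all at B3LYP-D3(BJ)/def2-SVP; the geometries are those optimised in the gas phase, and a solvent model enters by single-point energies on them. The barrier of this step is 6.6 kcal/mol in the gas phase, 7.3 kcal/mol in a conductor-like polarizable continuum model of acetonitrile, a shift of +0.7 kcal/mol with the change of medium. In the class as counted, 39 steps, a median shift of +0.8 kcal/mol is found, and a span of +0.7 kcal/mol to +1.0 kcal/mol for eight of ten; this step is one of the counted; it lies at the lower edge of that span. Should a further step of the class come up, its barrier in the gas phase plus 0.8 kcal/mol stands for the one in the conductor-like model of acetonitrile, plus or minus 0.2 kcal/mol (so far does the span reach from its median); the margin is on the shift alone, not on how true the continuum model is. Carried out on this step, the rule gives 6.6 kcal/mol plus 0.8 kcal/mol, that is 7.4 kcal/mol; the calculation in the conductor-like model of acetonitrile gives 7.3 kcal/mol, and that leaves 0.1 kcal/mol, inside the margin; had nothing been added, 0.7 kcal/mol would lie between the two.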